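Two bonds have to be made to get across `CC(C)/[CH:2]=[S+:9]/[O-:7].C/[CH:6]=[CH:8]/C(F)(F)F>>CC(C)[C@H:2]1[S:9][O:7][C@@H:6](C)[C@@H:8]1C(F)(F)F`: C2-C8 and O7-C6. Nothing has to be broken outright. C2-S9 drops to a single bond, and so does C8-C6. On the left, C2 carries the isopropyl group and is double-bonded to S9, which bears a formal plus charge and holds O7 with a formal minus charge. The alkene `C/[CH:6]=[CH:8]/C(F)(F)F` has a methyl group on C6 and a trifluoromethyl group on C8. The product is a five-membered ring that runs C2, S9, O7, C6, C8 and closes back on C2.

As drawn, from left to right, this step is a 1,3-dipolar cycloaddition of a sulfine (a thiocarbonyl oxide) to an alkene.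

Anyone planning this reaction wants a barrier. How high is it? How much does the number depend on the level of theory chosen? What does the dispersion term do to it, and what do two other levels make of the same saddle point?

The saddle point and the minima on both sides were optimised at B3LYP-D3(BJ)/def2-SVP. At the saddle point the reacting atoms form a ring of five atoms, and the transition state is endo. Every other level here is a single point on those same structures. For the energies, what follows is electronic energy at B3LYP-D3(BJ)/def2-SVP in the gas phase wherever nothing else is named, with each barrier counted from the separated molecules.

Start with the differences. At B3LYP-D3(BJ)/def2-SVP, in electronic energy, the D3(BJ) dispersion term lowers the barrier, counted from the separated molecules, by 10.4 kcal/mol. Two further levels remain. Going from B3LYP-D3(BJ)/def2-SVP to M06-2X/def2-TZVP//B3LYP-D3(BJ)/def2-SVP, in electronic energy in the gas phase, raises the barrier, counted from the separated molecules, by 11.9 kcal/mol. For the remaining one, going from B3LYP-D3(BJ)/def2-SVP to ωB97M-V/def2-TZVP//B3LYP-D3(BJ)/def2-SVP, in electronic energy in the gas phase, raises the barrier, counted from the separated molecules, by 11.8 kcal/mol.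

Now the barriers themselves, in the same order. The calculation gives a barrier of 5.8 kcal/mol in electronic energy above the separated molecules at B3LYP-D3(BJ)/def2-SVP in the gas phase. Leaving out the dispersion term, the same structures carry a barrier of 16.2 kcal/mol in electronic energy above the separated molecules at B3LYP/def2-SVP//B3LYP-D3(BJ)/def2-SVP in the gas phase. For this saddle point the next computed figure is a barrier of 17.7 kcal/mol in electronic energy above the separated molecules at M06-2X/def2-TZVP//B3LYP-D3(BJ)/def2-SVP in the gas phase. The remaining level returns a barrier of 17.6 kcal/mol in electronic energy above the separated molecules at ωB97M-V/def2-TZVP//B3LYP-D3(BJ)/def2-SVP in the gas phase.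

That leaves the other end of the step, the finished ring set against the two starting molecules. How much energy separates them? The calculation has a -48.3 kcal/mol reaction energy in electronic energy between the separate, relaxed molecules of the two sides at B3LYP-D3(BJ)/def2-SVP in the gas phase. Leaving out the dispersion term, the figure is a -38.3 kcal/mol reaction energy in electronic energy between the separate, relaxed molecules of the two sides at B3LYP/def2-SVP//B3LYP-D3(BJ)/def2-SVP in the gas phase. The next computed value is a -39.3 kcal/mol reaction energy in electronic energy between the separate, relaxed molecules of the two sides at M06-2X/def2-TZVP//B3LYP-D3(BJ)/def2-SVP in the gas phase. The remaining level returns a -39.1 kcal/mol reaction energy in electronic energy between the separate, relaxed molecules of the two sides at ωB97M-V/def2-TZVP//B3LYP-D3(BJ)/def2-SVP in the gas phase. Endo and exo go by the alkene's methyl group here, and not by its trifluoromethyl group.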